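`CCC[C:4]#[N+:5][S-:8].c1ccc([C:3]#[CH:1])nc1>>CCC[c:4]1[n:5][s:8][cH:1][c:3]1-c1ccccn1`

`CCC[C:4]#[N+:5][S-:8].FC(F)(F)[C:3]#[CH:1]>>CCC[c:4]1[n:5][s:8][cH:1][c:3]1C(F)(F)F`

Taken from left to right as drawn, the one reaction is a 1,3-dipolar cycloaddition of a nitrile sulfide to an alkyne and so is the other.

Both reactions start from the same nitrile sulfide, `CCC[C:4]#[N+:5][S-:8]`, with a propyl chain on C4, then N5 and the terminal S8. The 2-pyridyl member and the trifluoromethyl member each set this molecule beside a terminal alkyne, in which C3 is triple-bonded to C1 and C1 carries hydrogen. The right-hand side of each reaction is one molecule, with a five-membered ring made up of C4, N5, S8, C1 and C3. Two bonds form, the same two in both members: C4-C3 and S8-C1. No link between two atoms is severed; what is gone are the triple bonds C4-N5 and C3-C1, and each of these atom pairs stays bonded as part of the ring. The one group that is changed stands on C3: a 2-pyridyl group in the 2-pyridyl member, joined through the ring carbon next to the pyridine nitrogen, and a trifluoromethyl group in the trifluoromethyl member, joined through its carbon. On the left-hand side it sits directly on an alkyne carbon whose bonds change. On the right-hand side it sits on that same atom, C3, now a ring atom between C4 and C1.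

Both reaction energies are defined alike: the difference between the separate, relaxed molecules of the two sides, with the left-hand side subtracted; structures are not part of the comparison: reactants and products are those of B3LYP-D3(BJ)/def2-SVP, and so are the harmonic frequencies; two reaction energies within 1.0 kcal/mol of each other are too close to call; otherwise the more negative one is named as the lower; the reaction energies compared come from the single level B3LYP-D3(BJ)/def2-SVP, for the gas phase; the zero-point-corrected energy of a molecule is its electronic energy together with what its harmonic vibrations hold at absolute zero.

In electronic energy the reaction energy of the 2-pyridyl member is -82.7 kcal/mol and that of the trifluoromethyl member -88.0 kcal/mol, so that the trifluoromethyl member lies 5.3 kcal/mol lower.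

For the reaction energy in the zero-point-corrected energy the calculation returns -78.4 kcal/mol for the 2-pyridyl member and -83.7 kcal/mol for the trifluoromethyl member; the difference comes to 5.3 kcal/mol, and the lower value belongs to the trifluoromethyl member.

The trifluoromethyl member's reaction energy less the 2-pyridyl member's equals the energy of an exchange on paper, in which the trifluoromethyl member's reaction runs forwards and the 2-pyridyl member's backwards.

On going from electronic energy to the zero-point-corrected energy the reaction energy of the 2-pyridyl member shifts by +4.3 kcal/mol, the one of the trifluoromethyl member by +4.3 kcal/mol; the difference is -5.3 kcal/mol both times: unchanged to the tenth.

Within the class (363 counted pairs from 281 reactions), the median shift of a reaction energy is 4.0 kcal/mol in size, the median change of a difference 0.1 kcal/mol; eight in ten differences change by 0.3 kcal/mol or less; 186 pairs can be ranked in electronic energy, and in the zero-point-corrected energy the ranking is unchanged in 178, reversed in none and lost, as too close, in 8; that count includes this pair.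

In the case of one more pair from this class, no correction is applied: the difference in electronic energy is taken over in the zero-point-corrected energy, and eight times out of ten that misses by 0.3 kcal/mol or less; the lower member stays the lower in 178 of 186 pairs that can be ranked; the 0.1 kcal/mol of a difference compares with 4.0 kcal/mol for a reaction energy on its own: at least double; agreement between the two settings is counted; the accuracy of the harmonic treatment is a separate matter.

The rule holds exactly here: the difference is the same to the tenth at both settings; the ranking is the same both times: the trifluoromethyl member lies lower in electronic energy and in the zero-point-corrected energy.

How often such an estimate holds was counted on some computed cases of the class; for further cases it may hold less often.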